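Which groups sit on the reacting atoms? In `CC[c:4]1o[cH:7][cH:9][cH:2]1` the ethyl group stands on C4, and C4 is bonded to the ring oxygen. C7, on the other side of that oxygen, carries a hydrogen, and so do C2 and C9, the two ring carbons between C4 and C7. In `N#C/[CH:3]=[CH:1]\C#N` the alkene carbons C3 and C1 each carry one cyano group, and the double bond is drawn cis.

Which bonds have to change? Two bonds form, C4-C3 and C7-C1. C3-C1 drops to a single bond, C4-C2 and C9-C7 each drop to a single bond, and C2-C9 rises to a double bond. At the transition state the reacting atoms form a ring of six atoms.

Where, then, is the fork, if the bonds are the same? It lies in the name. The endo path runs `CC[c:4]1o[cH:7][cH:9][cH:2]1.N#C/[CH:3]=[CH:1]\C#N>>CC[C@@:4]12O[C@@H:7]([CH:9]=[CH:2]1)[C@@H:1](C#N)[C@H:3]2C#N`, and the exo path runs `CC[c:4]1o[cH:7][cH:9][cH:2]1.N#C/[CH:3]=[CH:1]\C#N>>CC[C@:4]12O[C@H:7]([CH:9]=[CH:2]1)[C@@H:1](C#N)[C@H:3]2C#N`. The same atoms react on both, and the drawn products differ in their stereocentres: `CC[C@]12C=C[C@H](O1)[C@@H](C#N)[C@H]2C#N` on the endo path and `CC[C@@]12C=C[C@@H](O1)[C@@H](C#N)[C@H]2C#N` on the exo path.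

What could tell the two apart before any calculation? The forecaster reasoned that the cyano carbons should reach through space toward the C9-C2 region in the endo arrangement. It argued that this contact would stabilise the endo transition state. The forecaster judged that the ethyl group on C4 would tell the two arrangements apart weakly. The forecaster thought that the furan would weaken the contact, and it expected that the gap would be slight. The forecaster expected that the endo path would have the lower barrier.

Energies are given in electronic energy at ωB97M-V/def2-TZVP//B3LYP-D3(BJ)/def2-SVP in the gas phase, unless something else is named, and a barrier is counted from the separated molecules. On the ordering of the two paths, the blind forecast that the endo path would have the lower barrier holds: the barrier in electronic energy above the separated molecules at ωB97M-V/def2-TZVP//B3LYP-D3(BJ)/def2-SVP in the gas phase on the exo path, 14.1 kcal/mol, is higher than that on the endo path, 12.3 kcal/mol. The blind forecast of 1.2 kcal/mol for the gap by which the endo path would lie below the other, both barriers taken in electronic energy above the separated molecules at ωB97M-V/def2-TZVP//B3LYP-D3(BJ)/def2-SVP in the gas phase, came out 0.6 kcal/mol too small, which counts as a hit.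

With both barriers in the text, what is the plain verdict on the fork? The endo path is favoured over the exo path, of the paths computed, and the barrier in electronic energy above the separated molecules at ωB97M-V/def2-TZVP//B3LYP-D3(BJ)/def2-SVP in the gas phase of the endo path lies 1.8 kcal/mol below that of the exo path.

A sceptic asks next whether a second functional shows a gap as well. The barrier in electronic energy above the separated molecules at B3LYP-D3(BJ)/def2-SVP in the gas phase on the endo path, 10.8 kcal/mol, is lower than that on the exo path, 12.5 kcal/mol.

And the two adducts themselves? The reaction energy in electronic energy between the separate, relaxed molecules of the two sides at ωB97M-V/def2-TZVP//B3LYP-D3(BJ)/def2-SVP in the gas phase on the endo path, -17.0 kcal/mol, is lower than that on the exo path, -14.7 kcal/mol.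

Barriers leave open what the transition states look like. What has to be known first is how far each one has come. By bond order is meant the Wiberg bond order in the IAO basis, at B3LYP-D3(BJ)/def2-SVP. The mean share of their change in bond order that the two forming bonds have made at the exo transition state, 49%, and that at the endo transition state, 48%, are about the same, and the transition state is central in both paths.

Then the distances, path by path. The endo saddle point shows C4-C3 at 2.11 Å and C7-C1 at 2.07 Å at the endo transition state, and at the endo transition state, C7-C1 and C4-C3 are about equally far along. The exo saddle point shows C4-C3 at 2.20 Å and C7-C1 at 2.00 Å at the exo transition state.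

How evenly do the two forming bonds share the change on each path? The synchronicity at the endo transition state, 0.97, is larger than that at the exo transition state, 0.88.

What is left to ask is how each bond compares across the pair. For the bond at the unsubstituted end of the furan, C7-C1 at the exo transition state, 2.00 Å, is shorter than that bond at the endo transition state, 2.07 Å. For the bond at the ethyl-bearing carbon, C4-C3 at the endo transition state, 2.11 Å, is shorter than that bond at the exo transition state, 2.20 Å.

Does the C4-C3 distance go along with the barrier?

In this pair the lower barrier in electronic energy above the separated molecules at ωB97M-V/def2-TZVP//B3LYP-D3(BJ)/def2-SVP in the gas phase goes with the shorter C4-C3 distance at the transition state.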